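`FC(F)[CH2:1][OH:6].CC/[CH:5]=[N:8]/C`

On the alcohol, the difluoromethyl group sits right next to the carbinol carbon C1; on the imine, an ethyl group sits on C5 and a methyl group on N8: `FC(F)[CH2:1][OH:6].CC/[CH:5]=[N:8]/C>>FC(F)[CH:1]=[O:6].CC[CH2:5][NH:8]C`. The bonds H1-C1 and O6-H6 break, H1-C5 and H6-N8 form, C1-O6 rises to a double bond and C5-N8 drops to a single bond. The alcohol ends as an aldehyde and the imine as an amine. As drawn, from left to right, this step is an uncatalysed transfer of two hydrogens from an alcohol to an imine.

From these structures one would expect the oxidation of the alcohol to cost a moderate amount of energy. Adding two hydrogens across the carbon-nitrogen double bond should pay back somewhat more. The forecaster reasoned that the difluoromethyl group would make the oxidation side a little more costly. It concluded that the exchange should still end slightly downhill.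

The forecaster argued that both hydrogens would have to move in one event with no catalyst present. It reasoned that the difluoromethyl group would make C1 a poorer hydride donor. It thought that the imine should be a better hydride acceptor than a carbonyl (mistakenly, as a neutral N-alkyl imine is the poorer one) and that this would partly offset the effect. It expected a hard climb.

The setting, unless another is named: electronic energy, ωB97M-V/def2-TZVP//B3LYP-D3(BJ)/def2-SVP, the gas phase, with a barrier measured from the separated molecules. At the saddle point the calculation arrives at a barrier of 27.6 kcal/mol at ωB97M-V/def2-TZVP//B3LYP-D3(BJ)/def2-SVP in the gas phase, in electronic energy, above the separated molecules. The blind forecast of 37.0 kcal/mol for the barrier in electronic energy above the separated molecules at ωB97M-V/def2-TZVP//B3LYP-D3(BJ)/def2-SVP in the gas phase proved 9.4 kcal/mol too high.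

The same saddle point also carries a barrier of 37.9 kcal/mol at ωB97M-V/def2-TZVP//B3LYP-D3(BJ)/def2-SVP in the gas phase, in electronic energy, above the complex of the two partners. The gap between the two starting points has a figure of its own at the level of the geometries. Counted from the complex of the two partners the barrier in electronic energy at B3LYP-D3(BJ)/def2-SVP in the gas phase is 15.3 kcal/mol higher than counted from the separated molecules. The depth of the complex is no sharp number here: in a double-zeta basis close partners borrow each other's basis functions, and that lowers both the complex and the transition state by a few kcal/mol against the separated molecules.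

Now hold the structures fixed and change only the method. One set of structures, the saddle point and the minima on both sides as optimised at B3LYP-D3(BJ)/def2-SVP, gives a barrier in electronic energy above the separated molecules in the gas phase of 16.9 kcal/mol at B3LYP-D3(BJ)/def2-SVP, 16.2 kcal/mol at PBE0-D3(BJ)/def2-SVP, 21.0 kcal/mol at PBE0-D3(BJ)/def2-TZVP, 20.8 kcal/mol at ωB97X-D/def2-SVP and 27.6 kcal/mol at ωB97M-V/def2-TZVP. Taking the geometry's own level as the reference, in electronic energy in the gas phase, the change from B3LYP-D3(BJ)/def2-SVP to PBE0-D3(BJ)/def2-SVP//B3LYP-D3(BJ)/def2-SVP moves the barrier, counted from the separated molecules, by 0.7 kcal/mol: the two values count as about the same. Next, in electronic energy in the gas phase, the change from B3LYP-D3(BJ)/def2-SVP to PBE0-D3(BJ)/def2-TZVP//B3LYP-D3(BJ)/def2-SVP raises the barrier, counted from the separated molecules, by 4.1 kcal/mol. Last in this row, in electronic energy in the gas phase, the change from B3LYP-D3(BJ)/def2-SVP to ωB97X-D/def2-SVP//B3LYP-D3(BJ)/def2-SVP raises the barrier, counted from the separated molecules, by 3.9 kcal/mol.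

The surrounding medium comes after that. Going from the gas phase to a conductor-like polarizable continuum model of acetonitrile at B3LYP-D3(BJ)/def2-SVP, in electronic energy, moves the barrier, counted from the separated molecules, by 0.6 kcal/mol: the two values count as about the same, and going from the gas phase to the SMD (solvation model based on density) continuum model of acetonitrile at B3LYP-D3(BJ)/def2-SVP, in electronic energy, moves the barrier, counted from the separated molecules, by 0.7 kcal/mol: the two values count as about the same. The second solvent comes next: going from the gas phase to a conductor-like polarizable continuum model of toluene at B3LYP-D3(BJ)/def2-SVP, in electronic energy, moves the barrier, counted from the separated molecules, by 0.4 kcal/mol: the two values count as about the same, and going from the gas phase to the SMD (solvation model based on density) continuum model of toluene at B3LYP-D3(BJ)/def2-SVP, in electronic energy, moves the barrier, counted from the separated molecules, by 0.5 kcal/mol: the two values count as about the same.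

Where does the step lead? The blind forecast of -4.0 kcal/mol for the reaction energy in electronic energy between the separate, relaxed molecules of the two sides at ωB97M-V/def2-TZVP//B3LYP-D3(BJ)/def2-SVP in the gas phase proved 9.3 kcal/mol too low. The step carries a reaction energy of 5.3 kcal/mol at ωB97M-V/def2-TZVP//B3LYP-D3(BJ)/def2-SVP in the gas phase, in electronic energy, between the separate, relaxed molecules of the two sides. The path shows a reaction energy of 12.7 kcal/mol at ωB97M-V/def2-TZVP//B3LYP-D3(BJ)/def2-SVP in the gas phase, in electronic energy, between the minima at the two ends of the path. The same path has a reaction energy of 13.1 kcal/mol at B3LYP-D3(BJ)/def2-SVP in the gas phase, in electronic energy, between the minima at the two ends of the path.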